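In `CC[C:9]#[N+:6][CH2-:3]`, C9 carries an ethyl group and is bound to N6, and N6 is bound to the methylene end C3. The drawing puts a formal positive charge on N6 and a formal negative charge on C3. In `CC[C:4]#[C:1]C`, C4 carries an ethyl group, C1 carries a methyl group, and a triple bond joins the two carbons. The whole step reads `CC[C:9]#[N+:6][CH2-:3].CC[C:4]#[C:1]C>>CC[C:9]1=[N:6][CH2:3][C:4](CC)=[C:1]1C`. Two bonds form, C9-C1 and C3-C4. The product holds a five-membered ring. The step drawn here, read from left to right, is a 1,3-dipolar cycloaddition of a nitrile ylide to an alkyne.

The forecaster reasoned that the orbital gap of the ylide should be small and that its bent shape should already lie near the geometry it needs. It reasoned that alkyl groups on the triple bond should make a slightly better donor but no activated acceptor. The forecaster expected a barrier above those of electron-poor partners. The forecaster expected the step to run strongly downhill. It reasoned that two pi bonds should give way to two new sigma bonds. It thought that the high-energy ylide should become a conjugated cyclic imine. It argued that a triple bond should release more energy than a double bond.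

Energies from here on carry the setting, unless another is named: electronic energy, ωB97M-V/def2-TZVP//B3LYP-D3(BJ)/def2-SVP, the gas phase, with a barrier measured from the separated molecules. For the saddle point the calculation finds a barrier that comes to 11.2 kcal/mol in electronic energy above the separated molecules at ωB97M-V/def2-TZVP//B3LYP-D3(BJ)/def2-SVP in the gas phase. The blind forecast of 11.0 kcal/mol for the barrier in electronic energy above the separated molecules at ωB97M-V/def2-TZVP//B3LYP-D3(BJ)/def2-SVP in the gas phase proved 0.2 kcal/mol too low, which counts as a hit. Zero-point energy brings a barrier that comes to 12.1 kcal/mol in electronic energy with zero-point energy above the separated molecules at ωB97M-V/def2-TZVP//B3LYP-D3(BJ)/def2-SVP in the gas phase. Enthalpy gives a barrier that comes to 11.8 kcal/mol in enthalpy above the separated molecules at ωB97M-V/def2-TZVP//B3LYP-D3(BJ)/def2-SVP in the gas phase. The next kind of energy yields a barrier that comes to 24.4 kcal/mol in free energy (harmonic, 1 atm) above the separated molecules at ωB97M-V/def2-TZVP//B3LYP-D3(BJ)/def2-SVP in the gas phase. Treating the low modes differently yields a barrier that comes to 25.0 kcal/mol in free energy (low modes after Grimme, 1 atm) above the separated molecules at ωB97M-V/def2-TZVP//B3LYP-D3(BJ)/def2-SVP in the gas phase.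

The standard state of a free energy for dissolved molecules refers to a fixed molar concentration, whereas that of a gas refers to a fixed pressure. On the molar standard state the harmonic treatment gives a barrier that comes to 22.5 kcal/mol in free energy (harmonic, 1 M) above the separated molecules at ωB97M-V/def2-TZVP//B3LYP-D3(BJ)/def2-SVP in the gas phase. The Grimme treatment on that state gives a barrier that comes to 23.1 kcal/mol in free energy (low modes after Grimme, 1 M) above the separated molecules at ωB97M-V/def2-TZVP//B3LYP-D3(BJ)/def2-SVP in the gas phase.

The two partners can also start from the complex that they form, and the count then has a second zero. From that complex the calculation has a barrier that comes to 16.0 kcal/mol in electronic energy above the complex of the two partners at ωB97M-V/def2-TZVP//B3LYP-D3(BJ)/def2-SVP in the gas phase. The molar free energy from the same zero comes out as a barrier that comes to 18.3 kcal/mol in free energy (harmonic, 1 M) above the complex of the two partners at ωB97M-V/def2-TZVP//B3LYP-D3(BJ)/def2-SVP in the gas phase. Counted from the complex of the two partners the barrier in electronic energy at B3LYP-D3(BJ)/def2-SVP in the gas phase is 6.1 kcal/mol higher than counted from the separated molecules. One caution: in a basis of this size each partner borrows the other's basis functions once the two are close, which lowers the complex and the transition state by a few kcal/mol against the separated molecules (basis-set superposition).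

The remaining question is where the step leads. The path ends with a -87.6 kcal/mol reaction energy in electronic energy between the minima at the two ends of the path at ωB97M-V/def2-TZVP//B3LYP-D3(BJ)/def2-SVP in the gas phase. The same path shows a -82.5 kcal/mol reaction energy in electronic energy between the minima at the two ends of the path at B3LYP-D3(BJ)/def2-SVP in the gas phase. The two sides show a -93.8 kcal/mol reaction energy in electronic energy between the separate, relaxed molecules of the two sides at ωB97M-V/def2-TZVP//B3LYP-D3(BJ)/def2-SVP in the gas phase. The blind forecast of -75.0 kcal/mol for the reaction energy in electronic energy between the separate, relaxed molecules of the two sides at ωB97M-V/def2-TZVP//B3LYP-D3(BJ)/def2-SVP in the gas phase proved 18.8 kcal/mol too high.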